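The forecaster saw the structures, the bonds that change, the level and the medium. It saw no number of the calculation: no energy, no length, no charge. The reaction as drawn is `C[N-:2][N+:9]#[C:8]c1ccc(F)cc1.CCO[C:3]#[CH:6]>>CCO[c:3]1[c:8](-c2ccc(F)cc2)[n:9][n:2](C)[cH:6]1`. The step drawn here, read from left to right, is a 1,3-dipolar cycloaddition of a nitrile imine to an alkyne. Partner A is `C[N-:2][N+:9]#[C:8]c1ccc(F)cc1`, which bears N2, C8 and N9, and partner B is `[CH:6]#[C:3]OCC`, which bears C3 and C6.

I start with the drawing, because that much is free. N2 carries the methyl group and a formal negative charge. N9 carries a formal positive charge and is bonded to both N2 and C8. C8 carries the fluorophenyl ring. C3 carries the ethoxy group through its oxygen. C6 is the terminal carbon and carries a hydrogen. Two bonds form: C8-C3 and N2-C6. The product holds a five-membered ring bearing the ethoxy group, the fluorophenyl ring and the methyl group.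

Now the forecaster's reasoning, told before any number. It reasoned that C8 was the electrophilic end of the dipole and N2 the nucleophilic end. It judged C6 to be the nucleophilic end of the alkyne and C3 the electrophilic end. The forecaster concluded that the pairing was mismatched, with nucleophile joined to nucleophile. It thought the high reactivity of the dipole would outweigh that mismatch, and it guessed a figure for the barrier on those lines. The forecaster reasoned that C8 was the better acceptor, so C8-C3 should be shorter than N2-C6 at the saddle point. The forecaster expected a strongly exothermic step, so the saddle point should come early.

I turn to the energies. Unless something else is named, an energy here is an electronic energy at PBE0-D3(BJ)/def2-TZVP on geometries from B3LYP-D3(BJ)/def2-SVP in the gas phase and a barrier is counted from the separated molecules. How high is the climb? The calculation first offers a barrier that comes to 3.2 kcal/mol above the separated molecules, in electronic energy at B3LYP-D3(BJ)/def2-SVP in the gas phase. Then comes a barrier that comes to 5.6 kcal/mol above the separated molecules, in electronic energy at PBE0-D3(BJ)/def2-TZVP//B3LYP-D3(BJ)/def2-SVP in the gas phase. The blind forecast of 10.0 kcal/mol for the barrier in electronic energy above the separated molecules at PBE0-D3(BJ)/def2-TZVP//B3LYP-D3(BJ)/def2-SVP in the gas phase lies 4.4 kcal/mol over the calculated value.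

What goes into that climb? Both partners pay to bend, and the electronic distortion energy of partner A at B3LYP-D3(BJ)/def2-SVP in the gas phase, 8.2 kcal/mol, is larger than that of partner B, 6.8 kcal/mol. Against that payment stands an electronic interaction energy of -11.7 kcal/mol between the two distorted partners at the transition state at B3LYP-D3(BJ)/def2-SVP in the gas phase. I look at the far end of the path next, and there I find a reaction energy of -119.5 kcal/mol between the separate, relaxed molecules of the two sides, in electronic energy at PBE0-D3(BJ)/def2-TZVP//B3LYP-D3(BJ)/def2-SVP in the gas phase.

Now the geometry. The path has a single stage, and the saddle point has a single imaginary frequency of 315i cm-1. I take the carbon-carbon contact, with C8-C3 at 2.34 Å at the transition state. The forecast of 2.25 Å for C8-C3 is 0.09 Å shorter than the calculated value and counts as a hit. On the nitrogen side I read N2-C6 at 2.48 Å. The forecast of 2.40 Å for N2-C6 is 0.08 Å shorter than the calculated value and counts as a hit. For scale, the finished ring has C8-C3 at 1.43 Å at the product end of the path and N2-C6 at 1.37 Å.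

Lengths alone do not tell me how much bonding exists, so I go on to the electrons. Bond orders are Wiberg bond orders in the IAO basis and charges are IAO charges, at B3LYP-D3(BJ)/def2-SVP. The bond order of C8-C3 at the transition state, 0.21, and that of N2-C6, 0.17, are about the same. I check the old multiple bonds as well, and the saddle point has C8-N9 with a bond order of 2.02 at the transition state and C3-C6 with a bond order of 2.54.

Next, the orbitals and the charge between the partners. The gap from the HOMO of partner B to the LUMO of partner A at B3LYP-D3(BJ)/def2-SVP, 5.1 eV, is smaller than the gap from the HOMO of partner A to the LUMO of partner B at B3LYP-D3(BJ)/def2-SVP, 7.3 eV. In the same structure, partner A has given up 0.08 e of charge at the transition state, and partner B has taken up 0.08 e of charge at the transition state.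

One question is left: where on the path does the saddle point stand? C8-C3 has made 16% of its change in bond order at the transition state. Likewise, N2-C6 has made 14% of its change in bond order. The two forming bonds have made 15% of their change in bond order on average. The blind forecast that the transition state would be early holds: the saddle point is early.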